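`O[C:2]#[C:3][N:7]=[CH2:8].[H][H]`

Question: how does dihydrogen add across the chain C2, C3, N7, C8 of `[CH2:8]=[N:7][C:3]#[C:2]O` to give `CN=C=CO`, and where on the path does the energy peak?

Start with the drawn structures. C2 carries a hydroxyl group and is joined to C3 by a triple bond. C3 is bonded to N7, and N7 is doubly bonded to the terminal methylene carbon C8. The second reactant is `[H][H]`, made of Ha and Hb. In the product Ha sits on C2 and Hb sits on C8, which has become a methyl carbon. Three bonds therefore change as drawn: C2-Ha forms, C8-Hb forms, and Ha-Hb breaks. Inside the chain, C2-C3 drops to a double bond, N7-C3 rises to a double bond, and C8-N7 drops to a single bond. The reacting atoms C2, C3, N7, C8, Hb and Ha close a ring of six atoms at the transition state.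

What would one expect from this alone? The forecaster reasoned that a strong, unpolarized bond between the two hydrogen atoms should be costly to transfer onto two carbon ends. It thought that this bond would have to give way before the two new bonds to carbon could pay anything back. The forecaster judged that the hydroxyl group and the imine nitrogen would polarize the chain and ease the splitting somewhat, but it expected the distance between the two ends of the chain to keep the barrier high. On the sequence, the forecaster expected Ha-Hb to stretch ahead of the making of C8-Hb. It expected a transition state midway along the bond changes, and it expected the whole event to run as a single continuous stage.

Two conventions come before the numbers: what follows is electronic energy at B3LYP-D3(BJ)/def2-SVP in the gas phase wherever nothing else is named, with each barrier counted from the complex of the two partners. Also, bond orders are Wiberg bond orders in the IAO basis.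

Now follow the path from the reactant end. The place to stop is the top of the profile, where all three changing bonds can be inspected side by side: 56% into the stretch of the path in which the bonds change, the electronic energy at B3LYP-D3(BJ)/def2-SVP in the gas phase stands at 31.3 kcal/mol above the complex of the two partners; C8-Hb is 1.62 Å long (bond order 0.36), C2-Ha is 1.54 Å long (0.34), Ha-Hb is 0.95 Å long (0.54). For the height of this top the calculation gives a barrier of 31.3 kcal/mol in electronic energy above the complex of the two partners at B3LYP-D3(BJ)/def2-SVP in the gas phase. Beside it the calculation gives a barrier of 34.8 kcal/mol in electronic energy above the complex of the two partners at ωB97M-V/def2-TZVP//B3LYP-D3(BJ)/def2-SVP in the gas phase. On the height, the blind forecast of 52.0 kcal/mol for the barrier in electronic energy above the complex of the two partners at B3LYP-D3(BJ)/def2-SVP in the gas phase came out 20.7 kcal/mol too high. On the location of the top, the blind forecast that the transition state would be central holds: judged by how far the bond changes have come, the transition state is central.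

Next, look at the product end of the stretch, at the two bonds to carbon and at the distance between Ha and Hb: 95% into the stretch of the path in which the bonds change, the electronic energy at B3LYP-D3(BJ)/def2-SVP in the gas phase stands at -1.8 kcal/mol above the complex of the two partners; C8-Hb is 1.15 Å long (bond order 0.89), C2-Ha is 1.14 Å long (0.83), Ha-Hb is 1.64 Å long (0.04).

How do the two new bonds to carbon relate to each other? The calculation finds that along the path C8-Hb and C2-Ha change together. On the bond between the hydrogen atoms relative to the bond at C8, the blind forecast that Ha-Hb would change before C8-Hb along the path has the numbers leaning in its favour: the bond orders put Ha-Hb ahead, though the lead is not wide enough on every measure for a firm call. On the number of stages, the forecast that the path would run in one stage holds: along the path the bonds change in one stage.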